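We begin where the first thought begins, with the structures on the board: `C12CC[C@@H](CC=2CCCC1=O)[N:8](CCC)CC.[Br:6][CH2:2]C=C>>C=C[CH2:2][N@@+:8](CC)(CCC)[C@H]1CCC2=C(CCCC2=O)C1.[Br-:6]`. The step is a halide displacement at carbon by a tertiary amine. The forecaster reasoned that two neutral molecules would become a pair of opposite charges, and it reasoned that this should cost energy. It pictured the lone pair of N8 attacking C2 from the back and expelling bromide.

Let us read the atoms involved. N8 carries an ethyl group, a propyl group and a ring carbon. C2 carries Br6 and stands next to the vinyl group. In the product, N8 bears four carbon groups and a formal positive charge, and bromide stands apart as an anion.

The forecaster expected the vinyl group to help the barrier somewhat. Bromide should help as a leaving group, and a trialkylamine should be a strong nucleophile. The forecaster judged that the three carbon groups on N8 would cost energy at the forming bond. It reasoned that joining two molecules into one would add free energy on top of the electronic barrier.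

For the geometry, the forecaster reasoned that the charges would have to develop strongly at the saddle point. It expected C2-Br6 to be strongly stretched for that reason. It thought the forming N8-C2 bond should stay long compared with its final length, since the groups on N8 would keep the nitrogen somewhat back.

Now we turn to the calculation. The structures and energies were computed with the neural network potential OrbMol v2. Barriers count from the separated molecules, as gas-phase free energy (298 K, 1 atm, low modes treated after Grimme), unless said otherwise.

We ask how high the step stands. The calculation finds a 37.7 kcal/mol barrier. The blind forecast of 27.0 kcal/mol for the barrier turned out 10.7 kcal/mol too low. The path was followed from one starting conformer.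

Next we look at the transition state itself and ask how far each bond has changed there. GFN2-xTB gave both the charges and the Wiberg bond orders. On the board we write N8-C2 with a bond order of 0.37 at the transition state and C2-Br6 with a bond order of 0.42.

Then the distances, taking the forming bond on its own. We set N8-C2 at 1.52 Å in the path's last minimum beside N8-C2 at 1.98 Å in the transition state. The forecast of 2.10 Å for N8-C2 came out 0.12 Å too long.

The bond to bromine comes next. Here the optimised structures have C2-Br6 of length 1.96 Å at the reactant end of the path and C2-Br6 at 2.60 Å in the transition state. The forecast of 2.50 Å for C2-Br6 ended up 0.10 Å too short. The potential was trained to match ωB97M-V with def2-TZVPD.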